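First reaction: `C1=N[C@H]2[CH2:4][C@H:8]2[O:10]1>>C1=N[C@@H]([CH3:4])[C-:8]=[O+:10]1`. Second reaction: `C[C@@H]1N(C)[C@@H:1]1[C:11]#[N:6]>>C[C@@H]1N(C)[C@@H:1]1[N+:6]#[C-:11]`. Notes for later: read both off the drawings, then go through the barriers kind by kind.

The first reaction starts from `C1=N[C@H]2[CH2:4][C@H:8]2[O:10]1`. It is a bicycle. One ring is five-membered and holds an oxygen, a nitrogen and three carbons, with a carbon-nitrogen double bond in it. The other ring is three-membered and all carbon. The two rings share one bond, which runs from C8 to the unlabelled carbon next to nitrogen. C4 is the methylene corner of the carbocycle and belongs to that ring alone. C8 carries H8 and is bonded to O10, the ring oxygen. Now the changes. C4-C8 breaks, which opens the carbocycle. C8-H8 breaks and C4-H8 forms, meaning that the hydrogen moves from one end of the breaking carbon-carbon bond to the other end. C8-O10 rises to a double bond. What comes out is `C1=N[C@@H]([CH3:4])[C-:8]=[O+:10]1`. C4 is now a methyl group, made of its own two hydrogens plus H8, and it hangs on the carbon next to nitrogen. C8 has no hydrogen left and is drawn with a negative formal charge, and O10 beside it is drawn with a positive one. The heterocycle is still there with the same ring atoms, and the carbon-nitrogen double bond is drawn where it was. Three of the four named atoms form a ring at the transition state, and one bond that changes lies outside it. How high is the barrier, and what does each kind of energy make of it?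

All barriers here stand at ωB97M-V/def2-TZVP on geometries from B3LYP-D3(BJ)/def2-SVP in the gas phase; each barrier is counted from the minimum at the reactant end of the path. The frequencies at B3LYP-D3(BJ)/def2-SVP give the zero-point and thermal terms; the temperature is 298.15 K. The barrier of the first reaction, kind by kind, in kcal/mol: 59.0 (electronic energy), 55.2 (with zero-point energy), 55.3 (enthalpy), 55.1 (free energy, harmonic, 1 atm), 55.1 (free energy, low modes after Grimme, 1 M).

The second reaction starts from `C[C@@H]1N(C)[C@@H:1]1[C:11]#[N:6]`. This is a monocycle, a three-membered ring of two carbons and one nitrogen. The ring nitrogen bears a methyl group, one ring carbon bears another methyl group, and the other ring carbon, C1, bears a cyano group. In that group C11 is the carbon attached to C1 and N6 is the nitrogen at the outer end. Two bonds change here. C1-C11 breaks and C1-N6 forms. The two-atom group turns end for end on C1, and the triple bond inside it is drawn triple on both sides. The result is `C[C@@H]1N(C)[C@@H:1]1[N+:6]#[C-:11]`, with an isocyano group on C1. N6 now sits on the ring and is drawn with a positive formal charge, and C11 is the terminal atom, drawn with a negative one. The ring, both methyl groups and both stereocentres are drawn untouched. How does its barrier read through the same five kinds of energy?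

From electronic energy to free energy, the second reaction's barrier in kcal/mol reads 57.9, 55.8 (zero-point energy added), 55.9 (enthalpy), 55.7 (free energy, harmonic, 1 atm), 55.7 (free energy, low modes after Grimme, 1 M).

Side by side, from the drawings alone. Alike: each starting molecule contains a three-membered ring, each product is an isomer of its starting molecule, and each product is drawn with a pair of opposite formal charges on neighbouring atoms that the starting molecule does not show. Different in many ways: the first reaction opens its three-membered ring while the second reaction keeps its ring whole. The first reaction has an oxygen in the skeleton, the second reaction has nitrogen as its one kind of heteroatom. The first reaction turns a methylene into a methyl group, the second reaction leaves every carbon with the hydrogens it had. The migrating unit is a single atom in one case and a two-atom group in the other.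

Sorted by what takes part, in the first reaction a hydrogen is among the atoms whose bonds form or break, in the second reaction none is; both start from one molecule and end as one. What does the zero-point term do to each barrier? In the calculation, zero-point energy shifts the first reaction's barrier by -3.8 kcal/mol and the second reaction's by -2.1 kcal/mol; 1.7 kcal/mol lies between the two steps, and the lower one is the first reaction's. And what happens between enthalpy and free energy? From enthalpy to free energy (harmonic, 1 atm) the first reaction's barrier shifts by -0.2 kcal/mol and the second's by -0.2 kcal/mol: the two steps are about the same. Where do the two zero-point steps sit among other computed reactions of their own sort? -3.8 kcal/mol is the first reaction's zero-point step; the 2,900 computed reactions from one molecule with a hydrogen among the atoms whose bonds form or break have a median of -3.7 kcal/mol, with the first tenth at -5.5 kcal/mol and the last at -2.6 kcal/mol: it lies between the two tenths. Among the 4,051 computed reactions from one molecule with no hydrogen among the atoms whose bonds form or break the zero-point step has a median of -1.8 kcal/mol and its first and last tenth at -3.3 kcal/mol and -0.8 kcal/mol: the second reaction's, -2.1 kcal/mol, lies between these two tenths. Moving the standard state from 1 atm to 1 M leaves both free-energy barriers as they are: in each reaction one species goes in and one saddle point comes out. Which barrier stands above the other at each end of the list? The computed answer: in electronic energy the first reaction's barrier is the higher by 1.1 kcal/mol; in free energy (low modes after Grimme, 1 M) the second reaction's is, by 0.6 kcal/mol: the order has turned round. Set against other pairs, as in 81 of 100 pairs of this kind, the reaction with a hydrogen among the atoms whose bonds form or break has the lower zero-point step.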